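The first thought on seeing `CCC[C@H:4]([C:9](C)=[O:2])[SiH:3](C)C>>CCC/[CH:4]=[C:9](/C)[O:2][SiH:3](C)C` concerns silicon. Si3 is bonded to C4 on the left and to O2 on the right, and it carries its two methyl groups and its hydrogen across with it. C4 bears the propyl chain, and C9 bears a methyl group. Reading the two sides against each other, Si3-O2 forms and Si3-C4 breaks, while C9-O2 drops to a single bond and C4-C9 rises to a double bond. The step drawn here, read from left to right, is a 1,3-shift of a silyl group from carbon to oxygen.

The forecaster pictured a single concerted motion through a ring of Si3, C4, C9 and O2. It thought that silicon would pass through a trigonal bipyramid with C4 and O2 in the two axial sites, a mistaken placement, since so small a ring can span an axial and an equatorial site but not both axial ones. The forecaster reasoned that a silicon-oxygen bond would be much stronger than a silicon-carbon bond, so the step should give off a large amount of energy. That driving force should help the barrier, but the forecaster argued that a shift across so tight a ring would be electronically unfavourable. It judged that expansion of the coordination at silicon would ease that cost without removing it. The forecaster inferred a figure for the barrier from these opposing pulls. At the transition state it expected Si3-C4 to be stretched past its normal length and Si3-O2 to be still long. Both should be partial bonds in a symmetric-looking geometry. The forecaster concluded that the driving force and the cost of the ring would balance, and that the transition state would be central.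

Each of these claims can be tested, one at a time. What has to be settled before any of them? Does a single crossing link the two structures? The path runs in one stage, across a saddle point with a single imaginary frequency of 398i cm-1. Of the stretching of the two forming and breaking bonds in the imaginary mode, Si3-C4 makes up 65%.

Now the energy, and any figure needs its terms stated beforehand: barriers are counted from the reactant at its lowest located minimum; unless something else is named they are given in electronic energy, in the gas phase, at ωB97M-V/def2-TZVP//B3LYP-D3(BJ)/def2-SVP. Where do the two ends of the step lie relative to each other? The calculation has a reaction energy in electronic energy between the separate, relaxed molecules of the two sides at ωB97M-V/def2-TZVP//B3LYP-D3(BJ)/def2-SVP in the gas phase that comes to -10.2 kcal/mol. And how high is the crossing between them? The computed answer is a barrier in electronic energy above the reactant at its lowest located minimum at ωB97M-V/def2-TZVP//B3LYP-D3(BJ)/def2-SVP in the gas phase that comes to 33.0 kcal/mol. The blind forecast of 38.0 kcal/mol for the barrier in electronic energy above the reactant at its lowest located minimum at ωB97M-V/def2-TZVP//B3LYP-D3(BJ)/def2-SVP in the gas phase lies 5.0 kcal/mol over the calculated value.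

The geometry is the next thing to ask about. How long is the bond to carbon, at the start and at the crossing? The optimised structures have an Si3-C4 distance of 1.92 Å at the reactant end of the path and an Si3-C4 distance of 2.29 Å at the transition state. The forecast of 2.30 Å for Si3-C4 is 0.01 Å longer than the calculated value and counts as a hit. What about the bond to oxygen, at the crossing and at the end? In the calculation the path passes through an Si3-O2 distance of 1.97 Å at the transition state. The forecast of 2.00 Å for Si3-O2 is 0.03 Å longer than the calculated value and counts as a hit. The other end of the path then has an Si3-O2 distance of 1.69 Å at the product end of the path.

A distance alone leaves open how much bonding it carries, and that has to be known too. By bond order is meant the Wiberg bond order in the IAO basis, by charge the IAO charge, at B3LYP-D3(BJ)/def2-SVP. The two bonds to silicon stand at a bond order of 0.40 for Si3-O2 at the transition state and a bond order of 0.37 for Si3-C4. The carbon-carbon-oxygen backbone has a bond order of 1.34 for C4-C9 and a bond order of 1.35 for C9-O2.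

Where does the charge sit along the way? Si3 carries a charge of 0.96 e on Si3 at the reactant end of the path and a charge of 1.05 e on Si3 at the transition state. O2 carries a charge of -0.43 e on O2 at the reactant end of the path and a charge of -0.53 e on O2 at the transition state. C4 carries a charge of -0.41 e on C4 at the reactant end of the path and a charge of -0.36 e on C4 at the transition state.

One question remains: where on the way from one structure to the other does the crossing lie? Si3-O2 stands at 51% of its change in bond order, and Si3-C4 stands at 55% of its change in bond order. The two forming and breaking bonds have made 53% of their change in bond order on average. The blind forecast that the transition state would be central holds: the transition state is central.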